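At the reactant end of the path, before any bond has started to change, two ketene molecules are still separate species, each with its own chain of carbon, carbon and oxygen joined by two double bonds. The reaction as drawn is `CC(C)(C)[CH:8]=[C:5]=O.COC=[C:4]=[O:1]>>CO/C=[C:4]1\[C@@H:8](C(C)(C)C)[C:5](=O)[O:1]1`. The step drawn here, read from left to right, is a [2+2] cycloaddition of two ketenes to a 4-alkylidene beta-lactone (the diketene type).

One partner, `CC(C)(C)[CH:8]=[C:5]=O`, is tert-butylketene. Its terminal carbon, C8, carries one hydrogen and the tert-butyl group, and its central carbon, C5, is double-bonded to C8 and to an oxygen atom that bears no label. The other partner, `COC=[C:4]=[O:1]`, is methoxyketene. Its central carbon, C4, is double-bonded to O1 and to an unlabelled carbon that carries one hydrogen and the methoxy group. Of the four labelled atoms, two come from each partner, and neither structure shows a formal charge.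

Two bonds form. C8-C4 is a new carbon-carbon bond between the substituted end of tert-butylketene and the central carbon of methoxyketene. C5-O1 is a new carbon-oxygen bond between the central carbon of tert-butylketene and the oxygen of methoxyketene. Meanwhile C8-C5 drops to a single bond, and C4-O1 drops to a single bond. No atom leaves, so the product `CO/C=[C:4]1\[C@@H:8](C(C)(C)C)[C:5](=O)[O:1]1` keeps every atom of both partners.

The product holds a four-membered ring. Read round that ring, the atoms run C4, C8, C5, O1 and back to C4. O1 is now the ring oxygen, bonded to C4 and C5. C5 keeps its unlabelled oxygen as a carbonyl group. C4 keeps its double bond to the unlabelled carbon, which now stands outside the ring and still carries the methoxy group and its hydrogen. C8 is a stereocentre in the product as drawn, bonded to C4, C5, hydrogen and the tert-butyl group.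

The substituents therefore stand in two different positions. The tert-butyl group sits directly on a reacting atom, C8, which is bonded to C5 in the reactant and gains C4 as a new partner. The methoxy group sits on no reacting atom: it is one carbon away from C4. C5 and O1 carry no alkyl or alkoxy group.

How far a bond has come means the share that it has made of its change in Wiberg bond order between the path's two ends; energies are electronic, at B3LYP-D3(BJ)/def2-SVP, in the gas phase, counted from the complex of the two partners. 17.4 kcal/mol up to the saddle point, -35.0 kcal/mol from end to end of the path. The saddle point in numbers: C8-C4 1.76 Å (bond order 0.61) and C5-O1 2.48 Å (bond order 0.11). There the two forming bonds have come 36% of their way on the mean; in its class, 251 steps computed alike, the median is 33% and eight of ten lie between 26% and 44%: this step lies inside that span. Cut in two at their median reaction energy, -30.8 kcal/mol, these steps part so: the more downhill half has its saddle points at a median of 28%, the other half at 39%: in this class the bonds have come less far at the saddle points of the more downhill steps; this step is of the more downhill half. Beside two other classes computed alike, from the most downhill on, each with its median reaction energy and the median of how far the bonds have come at its saddle points: a Diels-Alder reaction with an alkyne as the dienophile, 78 steps: -54.9 kcal/mol, 29%; this step's class, 251 steps: -30.8 kcal/mol, 33%; a Diels-Alder reaction of an azine with an alkene, 210 steps: -7.0 kcal/mol, 42%. Over the steps of this step's class the bond in C8-C4's place is the further along at the saddle point in 97 of every 100, the one in C5-O1's place in 0; in 3 the two are level or no call can be made; in this step C8-C4 is the further along. A next step of this step's class has 11 points to allow for around the class's median: eight of ten or more of its steps keep within that; less far the more downhill that next step is. At the more reliable ωB97M-V/def2-TZVP the median reaction energy for the Diels-Alder reaction of an azine with an alkene would be about -13 kcal/mol in place of -7.0 kcal/mol.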